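Of the four bonds that the drawing changes, which one moves first along the path?

Here is the step as drawn, from left to right: `O=[S:5]1CCC1.Fc1cc(F)cc([C:2](=[O:6])[O:9][OH:8])c1>>O=[S:5]1(=[O:8])CCC1.Fc1cc(F)cc([C:2]([OH:6])=[O:9])c1`. As drawn, from left to right, this step is an oxidation of a sulfoxide to a sulfone by a peracid. The barrier is computed for the neutral sulfoxide and the neutral peracid in the gas phase, so it gives no rate, and this step alone does not show how a sulfoxide compares with its sulfide.

Before any number, read the structures with me. To keep the two molecules apart, partner A is `O=[S:5]1CCC1`, which bears S5, and partner B is `[O:6]=[C:2]([O:9][OH:8])c1cc(F)cc(F)c1`, which bears H8, C2, O6, O8 and O9. Partner A is a four-membered ring of three carbons and one sulfur. Its sulfur, S5, carries one oxygen and the two ring carbons beside it. Now turn to partner B. You find C2 on a benzene ring that also bears two fluorine atoms. C2 holds O6 by a double bond and O9 by a single bond. O9 is bonded to O8, and O8 to H8.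

What has to happen? Two bonds must form, S5-O8 and H8-O6, and two must break, O8-H8 and O8-O9. On the way, C2-O6 drops to a single bond and O9-C2 rises to a double bond. That leaves you with real questions. Does the oxygen-oxygen bond go before S5 has a grip on O8? Does H8 travel to O6 in the same motion, or does it wait?

Go to the transition state. The optimised structure has lengths of 2.13 Å for S5-O8 and 1.68 Å for H8-O6 and 1.00 Å for O8-H8 and 1.79 Å for O8-O9 at the transition state. For scale, the path opens with O8-O9 at 1.42 Å at the reactant end of the path. The other end of the path has S5-O8 at 1.48 Å at the product end of the path.

How far has each bond come? For this part, bond orders are Wiberg bond orders in the IAO basis and charges are IAO charges. O8-O9 has covered 46% of the way to its product bond order at the transition state, while S5-O8 has covered 29% of the way to its product bond order. For the hydrogen, H8-O6 has covered 12% of the way to its product bond order, and O8-H8 has covered 5% of the way to its product bond order.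

So which bond leads? Along the path O8-O9 changes before S5-O8, and along the path H8-O6 lags behind S5-O8. And the hydrogen? Along the path H8-O6 and O8-H8 change together.

Where does the saddle point lie between the two ends? On average the four forming and breaking bonds stand at 23% of their change in bond order at the transition state, and the saddle point is early. Is there a break in the path? Along the path the bonds change in one stage.

What moves as the system crosses the saddle? The structure has a single imaginary frequency of 341i cm-1. O8-O9 makes up 52% of the stretching of the four forming and breaking bonds in the imaginary mode, and S5-O8 makes up 45% of the stretching of the four forming and breaking bonds in the imaginary mode.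

Which partner gives electrons? Partner A has given up 0.41 e of charge at the transition state, and partner B has taken up 0.41 e of charge at the transition state.

Now you can ask about the climb, and what it costs to bend each partner into shape. Unless something else is named, an energy here is an electronic energy at B3LYP-D3(BJ)/def2-SVP in the gas phase and a barrier is counted from the separated molecules. On the computed path, the 1.5 kcal/mol of electronic energy to distort partner A, the 22.9 kcal/mol of electronic energy to distort partner B and the electronic interaction energy of -19.9 kcal/mol between them add up to the barrier of 4.5 kcal/mol in electronic energy above the separated molecules at B3LYP-D3(BJ)/def2-SVP in the gas phase.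

And where does the step end? The calculation closes it with a -52.0 kcal/mol reaction energy between the separate, relaxed molecules of the two sides, in electronic energy at B3LYP-D3(BJ)/def2-SVP in the gas phase. The def2-SVP basis is too small for the bonds of oxidised sulfur. On the same geometries the more reliable ωB97M-V/def2-TZVP gives this step a reaction energy of -70.3 kcal/mol. ωB97M-V/def2-TZVP also gives this step a barrier of 16.2 kcal/mol, though it may overshoot there.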